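In `CC(C)C[C@@:6]1([N:7](C)C)[N:5]=[N:4]1>>CC(C)C[C:6][N:7](C)C.[N:5]#[N:4]` the bonds to be broken are C6-N5 and C6-N4, and no bond has to be made. As drawn, from left to right, this step is a loss of dinitrogen from a diazirine to a carbene. The reactant `CC(C)C[C:6]1([N:7](C)C)[N:5]=[N:4]1` holds a three-membered ring of C6, N5 and N4, with a double bond joining N5 and N4. Each of these two nitrogens is bound to C6 and to its ring partner, and to nothing else. C6 is the one carbon of the ring. Outside the ring it carries an isobutyl group, attached through its methylene carbon, and a dimethylamino group, attached through N7, which bears two methyl groups. No atom of the reactant carries a formal charge. On the product side the ring is gone. N5-N4 rises to a triple bond in the separate molecule `N#N`, and C6 in `CC(C)C[C:6][N:7](C)C` has two neighbours, the methylene carbon of the isobutyl group and N7. Counted from the reactant at its lowest located minimum: electronic energies, gas phase, geometries from B3LYP-D3(BJ)/def2-SVP throughout. 17.0 kcal/mol at B3LYP-D3(BJ)/def2-SVP, 13.5 kcal/mol at B3LYP-D3(BJ)/def2-TZVP: this step's barrier moves by -3.5 kcal/mol between the two. Over 57 steps of the class, computed alike, that change has a median of -4.3 kcal/mol; its middle eight tenths run from -5.3 kcal/mol to -3.3 kcal/mol: this step lies inside that span. The barrier at B3LYP-D3(BJ)/def2-TZVP of a next step computed alike is estimated by its barrier at B3LYP-D3(BJ)/def2-SVP with the class's median added, give or take 1.0 kcal/mol: the sum lay that near in eight of ten or more of the steps counted. This step's own barriers, 17.0 kcal/mol at B3LYP-D3(BJ)/def2-SVP and 13.5 kcal/mol at B3LYP-D3(BJ)/def2-TZVP, differ by 3.5 kcal/mol; the class's median added gives a sum of 12.7 kcal/mol, 0.8 kcal/mol away: within the allowance. This step is itself among the 57 steps counted.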